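`COC(=O)[C:6]#[N+:8][O-:1].c1cncc([CH:5]=[CH2:7])c1`

Two bonds have to be made here, C6-C7 and O1-C5, and the drawing tells you where to find them: `COC(=O)[C:6]#[N+:8][O-:1].c1cncc([CH:5]=[CH2:7])c1>>COC(=O)[C:6]1=[N:8][O:1][C@@H:5](c2cccnc2)[CH2:7]1`.

The step drawn here, read from left to right, is a 1,3-dipolar cycloaddition of a nitrile oxide to an alkene.

Take the left side. What is the molecule carrying the labels C6, N8 and O1? It is the methyl ester of a nitrile oxide: C6 bears the ester group and is triply bonded to N8, which has a formal plus charge, and N8 is bonded to O1, which has a formal minus charge. And its partner? That is a pyridine ring with a vinyl group. C5 is the vinyl carbon bonded to the ring and has one hydrogen; one ring carbon separates the nitrogen of the pyridine from the ring carbon that holds C5. C7 is the methylene end, double-bonded to C5.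

What do you find on the right? You find one molecule, with a new five-membered ring running through C6, N8, O1, C5 and C7. C6-C7 is the new bond from the carbon of the nitrile oxide to the methylene end. O1-C5 is the new bond from the oxygen to the carbon that holds the pyridine ring.

And what is gone? No atom leaves. C6-N8 drops from a triple to a double bond, C7-C5 drops to a single bond, and the formal charges on N8 and O1 have disappeared. C5 is now a stereocentre, drawn as one configuration.

By reaction energy is meant the difference between the separate, relaxed molecules of the two sides; the comparison is of electronic energies in the gas phase; one set of geometries, optimised at B3LYP-D3(BJ)/def2-SVP, serves both levels.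

This step's reaction energy is -44.2 kcal/mol at B3LYP-D3(BJ)/def2-SVP and -40.4 kcal/mol at B3LYP-D3(BJ)/def2-TZVP, a shift of +3.8 kcal/mol.

Within the class, over 1,539 counted steps, shifts run from +3.3 kcal/mol to +5.6 kcal/mol in eight cases of ten, with a median of +4.4 kcal/mol; this step is among those counted and lies inside that span.

For a further step of this class, the class's rule gives that step's reaction energy at B3LYP-D3(BJ)/def2-TZVP as the one at B3LYP-D3(BJ)/def2-SVP plus 4.4 kcal/mol; 1.2 kcal/mol is the margin, as far as that span reaches from the median; it is the shift's spread that the margin measures: how near either level comes to the true value is another matter.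

Worked on this step, -44.2 kcal/mol plus 4.4 kcal/mol makes -39.8 kcal/mol, against -40.4 kcal/mol at B3LYP-D3(BJ)/def2-TZVP; the difference, 0.6 kcal/mol, is inside the margin. With the geometries unchanged, a better level, ωB97M-V/def2-TZVP, gives this step a reaction energy of -52.6 kcal/mol.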